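`CC[C:4]#[N+:8][N-:5]c1ccccc1.C[C:2]#[CH:7]`

C4-C7 and N5-C2 are the two bonds to make in `CC[C:4]#[N+:8][N-:5]c1ccccc1.C[C:2]#[CH:7]>>CC[c:4]1[n:8][n:5](-c2ccccc2)[c:2](C)[cH:7]1`. The step drawn here, read from left to right, is a 1,3-dipolar cycloaddition of a nitrile imine to an alkyne.

On the left stands the nitrile imine, a chain of C4, N8 and N5, with C4 triple-bonded to the positively charged N8 and the negative charge drawn on N5. C4 carries an ethyl group, and N5 carries a phenyl ring. Its partner is propyne, with the triple bond between C2 and C7; C2 carries a methyl group and C7 carries a hydrogen. On the right stands a single molecule, a pyrazole with five ring atoms and neither of the formal charges. The new bond C4-C7 joins the ethyl-bearing carbon of the nitrile imine to the hydrogen-bearing end of the alkyne. The new bond N5-C2 joins the phenyl-bearing nitrogen to the methyl-bearing end of the alkyne. No bond breaks outright. C4-N8 and C7-C2, both triple on the left, are ring bonds on the right. The methyl and phenyl groups stand on neighbouring ring atoms, and the ring hydrogen stands on C7, between the carbons that bear the methyl and the ethyl group.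

A reaction energy is the difference between the separate, relaxed molecules of the two sides; both levels are run on one set of geometries, from B3LYP-D3(BJ)/def2-SVP; the energies are electronic, in the gas phase. The reaction energy of this step is -104.1 kcal/mol at B3LYP-D3(BJ)/def2-SVP, -96.2 kcal/mol at B3LYP-D3(BJ)/def2-TZVP; that is a shift of +7.9 kcal/mol. In this class, with 384 steps counted, shifts run from +7.9 kcal/mol to +10.2 kcal/mol in eight cases of ten, with a median of +8.7 kcal/mol; this step is among those counted and lies at the lower end of that span. On a further step of the class, the estimate of the reaction energy at B3LYP-D3(BJ)/def2-TZVP is the value at B3LYP-D3(BJ)/def2-SVP plus 8.7 kcal/mol, usually to within 1.5 kcal/mol (how far the span above reaches from its median); it is the shift's spread that the margin measures: how near either level comes to the true value is another matter. This step by the rule: -104.1 kcal/mol plus 8.7 kcal/mol comes to -95.4 kcal/mol; at B3LYP-D3(BJ)/def2-TZVP the calculation gives -96.2 kcal/mol; the difference, 0.8 kcal/mol, is inside the margin.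

How often such an estimate holds was counted on some computed cases of the class; for further cases it may hold less often.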